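`C/[CH:7]=[CH:5]/[CH:6]=[CH:3]/C=O.FC(F)C[CH:2]=[O:8]`

The bonds change in a ring of six atoms: C7, C5, C6 and C3 of the diene, with C2 and O8 of the aldehyde that carries the difluoroethyl group. The reaction as drawn is `C/[CH:7]=[CH:5]/[CH:6]=[CH:3]/C=O.FC(F)C[CH:2]=[O:8]>>C[C@H:7]1[CH:5]=[CH:6][C@@H:3](C=O)[O:8][C@@H:2]1CC(F)F`. As drawn, from left to right, this step is a hetero-Diels-Alder reaction of a diene with a heterodienophile. C7 bears a methyl group, C3 a formyl group, and C2 the difluoroethyl group. Reading across the arrow, C7-C2 forms and C3-O8 forms, and these two new bonds close the ring. In the same step, C2-O8 drops to a single bond, C7-C5 and C6-C3 each drop to a single bond, and C5-C6 rises to a double bond. The transition state is exo and s-trans: the formyl group on C3 has its oxygen on the side of its bond to C3 away from the double bond C6-C3.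

How high does the saddle point stand above the two separated molecules? What becomes of that number as one kind of energy replaces another? And where does the step end?

To begin, here the level is ωB97M-V/def2-TZVP//B3LYP-D3(BJ)/def2-SVP in the gas phase, energies are told in electronic energy and a barrier is measured from the separated molecules, save where something else is named. The calculation finds a barrier of 29.0 kcal/mol at ωB97M-V/def2-TZVP//B3LYP-D3(BJ)/def2-SVP in the gas phase, in electronic energy, above the separated molecules. This bare electronic figure is the starting point of the series. Vibration enters next through the zero-point term, and the saddle point then carries a barrier of 31.3 kcal/mol at ωB97M-V/def2-TZVP//B3LYP-D3(BJ)/def2-SVP in the gas phase, in electronic energy with zero-point energy, above the separated molecules. As a shift, at B3LYP-D3(BJ)/def2-SVP in the gas phase, electronic energy with zero-point energy in place of electronic energy raises the barrier, counted from the separated molecules, by 2.3 kcal/mol.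

The enthalpy of activation is the enthalpy of the saddle point minus that of the separated molecules, the heat taken up at constant pressure on reaching the saddle point. For this step the calculation places a barrier of 30.2 kcal/mol at ωB97M-V/def2-TZVP//B3LYP-D3(BJ)/def2-SVP in the gas phase, in enthalpy, above the separated molecules. In shift form, at B3LYP-D3(BJ)/def2-SVP in the gas phase, enthalpy in place of electronic energy raises the barrier, counted from the separated molecules, by 1.2 kcal/mol.

Free energy is the next kind, and the harmonic treatment opens it: the step has a barrier of 45.5 kcal/mol at ωB97M-V/def2-TZVP//B3LYP-D3(BJ)/def2-SVP in the gas phase, in free energy (harmonic, 1 atm), above the separated molecules. At B3LYP-D3(BJ)/def2-SVP in the gas phase, free energy (harmonic, 1 atm) in place of electronic energy raises the barrier, counted from the separated molecules, by 16.5 kcal/mol. The treatment of the low modes is the next setting to vary. With it, the step has a barrier of 45.8 kcal/mol at ωB97M-V/def2-TZVP//B3LYP-D3(BJ)/def2-SVP in the gas phase, in free energy (low modes after Grimme, 1 atm), above the separated molecules. The standard state is the final setting. Going over to the other standard state gives a barrier of 43.6 kcal/mol at ωB97M-V/def2-TZVP//B3LYP-D3(BJ)/def2-SVP in the gas phase, in free energy (harmonic, 1 M), above the separated molecules and, with the low modes so treated, a barrier of 43.9 kcal/mol at ωB97M-V/def2-TZVP//B3LYP-D3(BJ)/def2-SVP in the gas phase, in free energy (low modes after Grimme, 1 M), above the separated molecules.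

The path ends at `C[C@H:7]1[CH:5]=[CH:6][C@@H:3](C=O)[O:8][C@@H:2]1CC(F)F`, the closed ring with its double bond at C5-C6. The step has a -21.7 kcal/mol reaction energy at ωB97M-V/def2-TZVP//B3LYP-D3(BJ)/def2-SVP in the gas phase, in electronic energy, between the minima at the two ends of the path. The calculation also gives a -16.1 kcal/mol reaction energy at B3LYP-D3(BJ)/def2-SVP in the gas phase, in electronic energy, between the minima at the two ends of the path.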